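The bonds to be made and broken are read from the step as drawn, `CO[B:5](OC)[CH2:8][C:7](c1c(F)c(F)c(F)c(F)c1F)=[O:9]>>CO[B:5](OC)[O:9][C:7](c1c(F)c(F)c(F)c(F)c1F)=[CH2:8]`. B5-O9 forms and B5-C8 breaks. Between these two, C8-C7 rises to a double bond and C7-O9 drops to a single bond. The step drawn here, read from left to right, is a 1,3-shift of boron from carbon to oxygen in an alpha-boryl ketone.

On the left stands the ketone. B5 is a three-coordinate boron bearing two methoxy groups, and its third bond goes to C8. C8 is a methylene carbon: it carries two hydrogens and links B5 to C7. C7 is the carbonyl carbon, doubly bonded to O9, and it also bears a pentafluorophenyl group. Every ring carbon of that group other than the one bonded to C7 carries a fluorine atom. O9 is bonded to C7 alone in this structure.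

On the right stands a boron enolate. B5 is again three-coordinate and still holds both methoxy groups, but its third bond now goes to O9, which bridges B5 and C7. Boron therefore bears three oxygen atoms in this structure, where the ketone has two oxygen atoms and one carbon on it. C8 has become a methylene end, still with its two hydrogens and doubly bonded to C7. C7 keeps the pentafluorophenyl group and holds O9 through a single bond.

The change is confined to the four atoms B5, C8, C7 and O9. No bond to a methoxy group, to a hydrogen or to the fluorinated ring stands among the bonds that change, and no hydrogen moves from one atom to another. Both structures are neutral, with no formal charge on any atom. B5 has three bonds at each end of the step, and what differs is one neighbour: C8 on the left, O9 on the right, with C7 lying between those two atoms in the chain.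

The two drawn structures fix the bonds at the ends of the step and leave open what lies between them. That question belongs to the path, followed from the saddle point down to both ends.

How far a bond has come means the share that it has made of its change in Wiberg bond order between the path's two ends; energies are electronic, at B3LYP-D3(BJ)/def2-SVP, in the gas phase, counted from the minimum at the reactant end of the path. This step's barrier is 29.8 kcal/mol and its reaction energy -12.6 kcal/mol. At the saddle point B5-O9 measures 1.60 Å (bond order 0.62) and B5-C8 measures 1.88 Å (bond order 0.50). There the two forming and breaking bonds have come 52% of their way on the mean; in its class, 32 steps computed alike, the median is 52% and eight of ten lie between 50% and 54%: this step lies inside that span. These steps split at their median reaction energy, -14.0 kcal/mol: the more downhill half has its saddle points at a median of 51%, the other half at 52%: within a point of each other: in this class the two halves do not part; this step is of the less downhill half. Beside two other classes computed alike, from the most downhill on, each with its median reaction energy and the median of how far the bonds have come at its saddle points: 85 steps of the kind a hydride shift from boron to carbon in the Lewis adduct of a borane and a carbonyl compound: -37.5 kcal/mol, 10%; this step's own class, 32 steps: -14.0 kcal/mol, 52%; 51 steps of the kind a ring opening of an aziridine to an azomethine ylide: -1.2 kcal/mol, 58%. Eight of ten or more of the steps of this step's class keep within 2 points of its median; allow for as much on a next step of the class. At the more reliable ωB97M-V/def2-TZVP the median reaction energy for the ring opening of an aziridine to an azomethine ylide would be about +7 kcal/mol in place of -1.2 kcal/mol, so over half of the steps counted for it are uphill, not downhill.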